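`Fc1ccccc1[C:5](=[CH2:6])/[CH:7]=[CH:8]\[CH:9]=[CH:4]/[CH3:2]`

The bonds at stake are H2-C2, which breaks, and H2-C6, which forms, in the step `Fc1ccccc1[C:5](=[CH2:6])/[CH:7]=[CH:8]\[CH:9]=[CH:4]/[CH3:2]>>Fc1ccccc1/[C:5]([CH3:6])=[CH:7]/[CH:8]=[CH:9]\[CH:4]=[CH2:2]`. C2 is the methyl carbon at one end of an open chain and C6 is the methylene carbon at the other end. C5, next to C6, carries the fluorinated benzene ring. The chain runs C2, C4, C9, C8, C7, C5, C6, which makes seven carbons, and H2 passes from one terminus to the other.

The drawn double bonds move along the chain as well. C5-C6 drops to a single bond, C8-C7 drops to a single bond and C4-C9 drops to a single bond. C7-C5 rises to a double bond, C9-C8 rises to a double bond and C2-C4 rises to a double bond. In the product, C2 is a methylene end and C6 is a methyl carbon. The step drawn here, read from left to right, is a [1,7]-sigmatropic hydrogen shift.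

How high does the saddle point of this shift stand? From which starting point is that height counted? Does the number stay put when the method for the energy changes, or when the gas phase gives way to a solvent? And where does the step end in energy?

The height comes first, and a height needs its terms. Energies are given in electronic energy at ωB97M-V/def2-TZVP//B3LYP-D3(BJ)/def2-SVP in the gas phase, unless something else is named, and a barrier is counted from the reactant at its lowest located minimum. For the saddle point between these two structures, the calculation finds a barrier of 25.8 kcal/mol in electronic energy above the reactant at its lowest located minimum at ωB97M-V/def2-TZVP//B3LYP-D3(BJ)/def2-SVP in the gas phase.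

Does this saddle point carry one number alone? The path has a starting point of its own. Counted that way, the same saddle point has a barrier of 22.5 kcal/mol in electronic energy above the minimum at the reactant end of the path at ωB97M-V/def2-TZVP//B3LYP-D3(BJ)/def2-SVP in the gas phase.

With the geometries kept, what do the other methods give? The barrier in electronic energy above the reactant at its lowest located minimum in the gas phase, always with the saddle point and the minima on both sides as optimised at B3LYP-D3(BJ)/def2-SVP, comes to 19.5 kcal/mol at B3LYP-D3(BJ)/def2-SVP, 22.7 kcal/mol at M06-2X/6-31G(d), 23.4 kcal/mol at ωB97X-D/6-311+G(d,p), 21.6 kcal/mol at ωB97X-D/def2-SVP and 25.8 kcal/mol at ωB97M-V/def2-TZVP.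

Each of these can be set against the method that made the geometries. Set against B3LYP-D3(BJ)/def2-SVP, M06-2X/6-31G(d)//B3LYP-D3(BJ)/def2-SVP raises the barrier, counted from the reactant at its lowest located minimum, by 3.2 kcal/mol, both in electronic energy in the gas phase. In the same comparison, set against B3LYP-D3(BJ)/def2-SVP, ωB97X-D/6-311+G(d,p)//B3LYP-D3(BJ)/def2-SVP raises the barrier, counted from the reactant at its lowest located minimum, by 3.9 kcal/mol, both in electronic energy in the gas phase. Likewise, set against B3LYP-D3(BJ)/def2-SVP, ωB97X-D/def2-SVP//B3LYP-D3(BJ)/def2-SVP raises the barrier, counted from the reactant at its lowest located minimum, by 2.2 kcal/mol, both in electronic energy in the gas phase.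

What happens once a continuum surrounds the molecule? One solvent comes with two continuum models. Going from the gas phase to a conductor-like polarizable continuum model of acetonitrile at B3LYP-D3(BJ)/def2-SVP, in electronic energy, moves the barrier, counted from the reactant at its lowest located minimum, by 0.8 kcal/mol, which counts as about the same. With its second model, going from the gas phase to the SMD (solvation model based on density) continuum model of acetonitrile at B3LYP-D3(BJ)/def2-SVP, in electronic energy, moves the barrier, counted from the reactant at its lowest located minimum, by 0.3 kcal/mol, which counts as about the same. The other solvent also comes with two models. Going from the gas phase to a conductor-like polarizable continuum model of toluene at B3LYP-D3(BJ)/def2-SVP, in electronic energy, moves the barrier, counted from the reactant at its lowest located minimum, by 0.4 kcal/mol, which counts as about the same. With its second model, going from the gas phase to the SMD (solvation model based on density) continuum model of toluene at B3LYP-D3(BJ)/def2-SVP, in electronic energy, moves the barrier, counted from the reactant at its lowest located minimum, by 0.1 kcal/mol, which counts as about the same.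

Where does the step lead, once the former H2 sits on C6? The path closes on a -1.3 kcal/mol reaction energy in electronic energy between the minima at the two ends of the path at B3LYP-D3(BJ)/def2-SVP in the gas phase. The calculation also has a -0.7 kcal/mol reaction energy in electronic energy between the minima at the two ends of the path at ωB97M-V/def2-TZVP//B3LYP-D3(BJ)/def2-SVP in the gas phase.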